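Let us put the step on the board: `CC[N:4]1CCCC1.[CH3:3][Br:5]>>CC[N+:4]1([CH3:3])CCCC1.[Br-:5]`. The amine is `CC[N:4]1CCCC1`, and its ring has five members. N4 sits in that ring and carries an ethyl group as well. The partner is `[CH3:3][Br:5]`: C3 bears three hydrogens and Br5, and that is all. Now the changes. N4-C3 forms and C3-Br5 breaks. The ethyl group and the ring stay as drawn. On the right, N4 has four bonds to carbon and a formal positive charge, and Br5 stands alone as an anion. As drawn, from left to right, this step is a Menshutkin reaction (an amine with an alkyl halide).

So two neutral molecules go in, and a pair of ions comes out. How high is the climb between them? And when we say "the barrier" of this one saddle point, which number do we mean? We need a convention before we write anything down. Unless something else is named, an energy here is an electronic energy at ωB97M-V/def2-TZVP on geometries from B3LYP-D3(BJ)/ma-def2-SVP (with p functions on hydrogen) in a conductor-like polarizable continuum model of acetonitrile, and a barrier is counted from the separated molecules; the geometries were optimised in that medium too.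

We start with a barrier in electronic energy above the separated molecules at ωB97M-V/def2-TZVP//B3LYP-D3(BJ)/ma-def2-SVP (with p functions on hydrogen) in a conductor-like polarizable continuum model of acetonitrile that comes to 9.6 kcal/mol. Now we walk through the kinds of energy, one at a time. Next on the board goes a barrier in electronic energy with zero-point energy above the separated molecules at ωB97M-V/def2-TZVP//B3LYP-D3(BJ)/ma-def2-SVP (with p functions on hydrogen) in a conductor-like polarizable continuum model of acetonitrile that comes to 11.1 kcal/mol. The enthalpy of activation is the heat taken up at constant pressure in going from the starting molecules to the saddle point. For this step we write down a barrier in enthalpy above the separated molecules at ωB97M-V/def2-TZVP//B3LYP-D3(BJ)/ma-def2-SVP (with p functions on hydrogen) in a conductor-like polarizable continuum model of acetonitrile that comes to 10.9 kcal/mol. The free energy comes next, and the calculation has a barrier in free energy (harmonic, 1 atm) above the separated molecules at ωB97M-V/def2-TZVP//B3LYP-D3(BJ)/ma-def2-SVP (with p functions on hydrogen) in a conductor-like polarizable continuum model of acetonitrile that comes to 21.7 kcal/mol. Treating the low modes differently, we arrive at a barrier in free energy (low modes after Grimme, 1 atm) above the separated molecules at ωB97M-V/def2-TZVP//B3LYP-D3(BJ)/ma-def2-SVP (with p functions on hydrogen) in a conductor-like polarizable continuum model of acetonitrile that comes to 22.1 kcal/mol. Then we change the standard state, and the board shows a barrier in free energy (harmonic, 1 M) above the separated molecules at ωB97M-V/def2-TZVP//B3LYP-D3(BJ)/ma-def2-SVP (with p functions on hydrogen) in a conductor-like polarizable continuum model of acetonitrile that comes to 19.8 kcal/mol. With the low modes treated as before, the entry is a barrier in free energy (low modes after Grimme, 1 M) above the separated molecules at ωB97M-V/def2-TZVP//B3LYP-D3(BJ)/ma-def2-SVP (with p functions on hydrogen) in a conductor-like polarizable continuum model of acetonitrile that comes to 20.2 kcal/mol.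

Let us keep the structures where they are and vary the method. On the geometries optimised at B3LYP-D3(BJ)/ma-def2-SVP (with p functions on hydrogen), the saddle point's and those of the minima on both sides, the barrier in electronic energy above the separated molecules in a conductor-like polarizable continuum model of acetonitrile comes to 3.8 kcal/mol at B3LYP-D3(BJ)/ma-def2-SVP (with p functions on hydrogen), 9.0 kcal/mol at M06-2X/def2-TZVP, 9.3 kcal/mol at ωB97X-D/def2-TZVP and 9.6 kcal/mol at ωB97M-V/def2-TZVP.

What does the surrounding medium do to the climb? Going from the gas phase to a conductor-like polarizable continuum model of acetonitrile at B3LYP-D3(BJ)/ma-def2-SVP (with p functions on hydrogen), both on the geometries optimised in a conductor-like polarizable continuum model of acetonitrile, in electronic energy, lowers the barrier, counted from the separated molecules, by 6.4 kcal/mol. We repeat that comparison with a second medium: going from the gas phase to a conductor-like polarizable continuum model of dichloromethane at B3LYP-D3(BJ)/ma-def2-SVP (with p functions on hydrogen), both on the geometries optimised in a conductor-like polarizable continuum model of acetonitrile, in electronic energy, lowers the barrier, counted from the separated molecules, by 5.7 kcal/mol. A third medium completes the row: going from the gas phase to a conductor-like polarizable continuum model of water at B3LYP-D3(BJ)/ma-def2-SVP (with p functions on hydrogen), both on the geometries optimised in a conductor-like polarizable continuum model of acetonitrile, in electronic energy, lowers the barrier, counted from the separated molecules, by 6.6 kcal/mol.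

And where does the step lead? The step closes with a -28.3 kcal/mol reaction energy in electronic energy between the minima at the two ends of the path at ωB97M-V/def2-TZVP//B3LYP-D3(BJ)/ma-def2-SVP (with p functions on hydrogen) in a conductor-like polarizable continuum model of acetonitrile. The calculation also has a -31.1 kcal/mol reaction energy in electronic energy between the minima at the two ends of the path at B3LYP-D3(BJ)/ma-def2-SVP (with p functions on hydrogen) in a conductor-like polarizable continuum model of acetonitrile.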